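In `CO[C:3]1=[C:5](OC)[C@H:7]([Si](C)(C)C)[C:8]1=O` a trimethylsilyl group and one hydrogen sit on C7, a methoxy group sits on C3 and another on C5, and C8 carries the carbonyl oxygen. The molecule holds one ring of four carbon atoms, linked in the order C3, C5, C7, C8, and closed by the bond from C8 back to C3. C3 and C5 share the double bond of the ring. C7 is the one ring atom with a hydrogen, and it stands between C5 and C8. The carbonyl carbon C8 has C3 on one side and C7 on the other, so the silicon-bearing carbon and a methoxy-bearing carbon are its two ring neighbours.

The step leads to `CO[C:3](/[C:5](OC)=[CH:7]/[Si](C)(C)C)=[C:8]=O`, an open chain with no ring left in it. C3 and C5 each keep their methoxy group, and C7 keeps its hydrogen and the trimethylsilyl group. C8 now stands between the oxygen and C3, with a double bond to each.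

Reading the two drawings against each other, C8-C7 breaks, and it is a ring bond, so the ring of four carbons opens into the chain. C8-C3 rises to a double bond. C5-C7 rises to a double bond. C3-C5 drops to a single bond.

The step drawn here, read from left to right, is an electrocyclic ring opening of a cyclobutenone to a vinylketene.

Two conventions belong here, one for the energies and one for the bonds. What follows is electronic energy at B3LYP-D3(BJ)/def2-SVP in the gas phase wherever nothing else is named, with each barrier counted from the minimum at the reactant end of the path. The bond orders are of Wiberg's kind, in the IAO basis.

C8-C7 is the bond to watch along the path. 1% into the stretch of the path in which the bonds change, the electronic energy at B3LYP-D3(BJ)/def2-SVP in the gas phase stands at 10.1 kcal/mol above the minimum at the reactant end of the path; C8-C7 is 1.63 Å long (bond order 0.86).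

Where on the path does C8-C7 reach the midpoint of its change? C8-C7 is half changed at 46% of the stretch of the path in which the bonds change.

Where does the transition state lie? The transition state comes at 53% of that stretch.

How does that place it, judged by the bonds? Judged by how far the bond changes have come, the transition state is late. The path runs in one stage.

How high does the path climb from the ring of four carbons? The calculation gives a barrier of 25.3 kcal/mol in electronic energy above the minimum at the reactant end of the path at B3LYP-D3(BJ)/def2-SVP in the gas phase. Beside it stands a barrier of 29.0 kcal/mol in electronic energy above the minimum at the reactant end of the path at ωB97M-V/def2-TZVP//B3LYP-D3(BJ)/def2-SVP in the gas phase.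

How long is C8-C7 at the top of the path? 53% into the stretch of the path in which the bonds change, the electronic energy at B3LYP-D3(BJ)/def2-SVP in the gas phase stands at 25.3 kcal/mol above the minimum at the reactant end of the path; C8-C7 is 2.26 Å long (bond order 0.34). At 53% of that stretch the path is not yet at its end: the energy there lies 8.6 kcal/mol above the minimum at the product end of the path. The step has a reaction energy of 16.7 kcal/mol in electronic energy between the minima at the two ends of the path at B3LYP-D3(BJ)/def2-SVP in the gas phase.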